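`[F:9][C:4][F:3].CC(C)(c1ccccc1)[C:7]#[CH:2]>>CC(C)(c1ccccc1)[C:7]1=[CH:2][C:4]1([F:9])[F:3]`

`F[C:4][F:9].COC(=O)OC(C)(C)[C:7]#[CH:2]>>COC(=O)OC(C)(C)[C:7]1=[CH:2][C:4]1(F)[F:9]`

Each of the two reactions drawn here, read from left to right, is an addition of a singlet carbene to an alkyne (a cyclopropene forms).

The single change between the two structures lies on the alkyne: the phenyl member carries a phenyl group where the methoxycarbonyloxy member carries a methoxycarbonyloxy group, bound through oxygen. Everything else in the drawings is shared. One partner in each reaction is difluorocarbene, in which C4 bears two fluorine atoms and no other substituent. The other partner is a terminal alkyne: C2 carries a hydrogen atom, and C7 is joined to a carbon that also bears two methyl groups. The changed group stands on this carbon, which is next to C7; the group sits two bonds from C7, not on a reacting atom but on a neighbour of one. In both reactions two bonds form, C4-C2 and C4-C7, and no bond breaks as drawn; the C2-C7 triple bond of the alkyne is drawn as a double bond in the product. C2, C4 and C7 then make up a three-membered ring. Each product is a cyclopropene: C4 is the ring carbon with its two fluorine atoms, C2 keeps its hydrogen atom, and C7 holds the carbon with the two methyl groups and the changed group.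

The geometries come from B3LYP-D3(BJ)/def2-SVP for both kinds of energy, the harmonic frequencies from the same level; gaps of 1.0 kcal/mol or less are left uncalled; all barriers here come from one level, B3LYP-D3(BJ)/def2-SVP, in the gas phase; for either member a barrier is the height above the separated molecules; the free energies are for 298.15 K, each molecule taken as an ideal gas at 1 atm; the free energy, unlike the electronic energy, counts that two separate molecules give up free motion to reach one saddle point.

The barriers in electronic energy are 5.7 kcal/mol for the phenyl member and 3.6 kcal/mol for the methoxycarbonyloxy member; the gap is 2.1 kcal/mol, and the lower barrier is the methoxycarbonyloxy member's.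

In free energy the calculation gives 17.4 kcal/mol for the phenyl member and 15.6 kcal/mol for the methoxycarbonyloxy member; the gap is 1.8 kcal/mol, and the lower barrier is the methoxycarbonyloxy member's.

The phenyl member's barrier moves by +11.7 kcal/mol from electronic energy to free energy, the methoxycarbonyloxy member's by +12.0 kcal/mol; taken as the methoxycarbonyloxy member's barrier less the phenyl member's, the gap is -2.1 kcal/mol in electronic energy and -1.8 kcal/mol in free energy, a move of 0.3 kcal/mol.

Over 79 counted pairs, made of 36 reactions of this class, 11.8 kcal/mol is the median size of a barrier's move and 0.2 kcal/mol that of a gap's; eight of ten gaps move by 0.5 kcal/mol or less; of the 33 pairs whose gap is called in electronic energy, the order in free energy is the same in 30, the reverse in none and too close to call in 3; this pair is among those counted.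

With a further pair of the class in view, carry the gap over from electronic energy to free energy unchanged and allow 0.5 kcal/mol, which covers eight cases of ten; against a gap's 0.2 kcal/mol, a barrier's own median move is 11.8 kcal/mol: twice as much or more; how true the harmonic treatment is lies outside these numbers.

The gap of this pair moves by 0.3 kcal/mol, which lies within the 0.5 kcal/mol that covers eight cases of ten; the methoxycarbonyloxy member has the lower barrier in electronic energy and in free energy alike: the order holds.

How often such an estimate holds was counted on some computed cases of the class; for further cases it may hold less often.

Outside that comparison, on the same geometries, the more reliable ωB97M-V/def2-TZVP gives electronic barriers of 12.2 kcal/mol for the phenyl member and 11.3 kcal/mol for the methoxycarbonyloxy member. By those values the two barriers are too close to rank. In free energy, by the same corrections as above, they become 23.9 kcal/mol for the phenyl member and 23.3 kcal/mol for the methoxycarbonyloxy member, so there the two barriers are too close to rank.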